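Let us begin with the frontier orbitals of the two molecules on the board, and first with who is who: partner A is `[F:1][C:5]Cc1ccccc1`, which bears F1 and C5, and partner B is `[SiH3:6]C1CC1`, which bears Si6 and H6. Where do their orbitals sit? The calculation places the HOMO of partner A at -6.4 eV at B3LYP-D3(BJ)/def2-SVP and the LUMO of partner A at -2.2 eV at B3LYP-D3(BJ)/def2-SVP. Beside these stand the HOMO of partner B at -8.0 eV at B3LYP-D3(BJ)/def2-SVP and the LUMO of partner B at 1.1 eV at B3LYP-D3(BJ)/def2-SVP. Now pair each HOMO with the LUMO of the other partner. The gap from the HOMO of partner A to the LUMO of partner B at B3LYP-D3(BJ)/def2-SVP, 7.5 eV, is larger than the gap from the HOMO of partner B to the LUMO of partner A at B3LYP-D3(BJ)/def2-SVP, 5.8 eV.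

With those levels in mind, here is the step as drawn: `c1ccc(C[C:5][F:1])cc1.C1CC1[SiH3:6]>>c1ccc(C[C@H:5]([F:1])[SiH2:6]C2CC2)cc1`. The step drawn here, read from left to right, is an insertion of a singlet carbene into the Si-H bond of a hydrosilane.

Read the drawing with me. C5 has two bonded neighbours, F1 and a methylene group, and that methylene group carries a phenyl ring. Si6 carries a cyclopropyl group and its hydrogens, and one of those hydrogens is H6. What has to change? C5-Si6 forms, C5-H6 forms, and Si6-H6 breaks. So two new bonds must appear at C5 as one old bond at Si6 is lost. What do these three bonds look like at the transition state?

Go there now. The optimised structure has C5-Si6 at 2.57 Å and C5-H6 at 2.03 Å and Si6-H6 at 1.51 Å at the transition state. Put those distances beside the two ends of the path. The path starts from an Si6-H6 distance of 1.50 Å at the reactant end of the path. It reaches a C5-Si6 distance of 1.92 Å at the product end of the path and a C5-H6 distance of 1.11 Å. The saddle point carries a single imaginary frequency of 115i cm-1. Which bonds move in that mode? Of the stretching of the three forming and breaking bonds in the imaginary mode, C5-Si6 makes up 54%, and of the stretching of the three forming and breaking bonds in the imaginary mode, C5-H6 makes up 45%.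

Distances alone give you no percentages, so you need a second measure: the bond orders are of Wiberg's kind, in the IAO basis and the charges are IAO charges, at B3LYP-D3(BJ)/def2-SVP. How far has each new bond come? C5-Si6 stands at 22% of its change in bond order at the transition state, and C5-H6 stands at 13% of its change in bond order. The bond order of C5-Si6 at the transition state, 0.21, is larger than that of C5-H6, 0.13. And the bond that breaks? Si6-H6 stands at 14% of its change in bond order at the transition state, and at the transition state, Si6-H6 and C5-H6 are about equally far along.

Where does that place the structure between reactant and product? On average the three forming and breaking bonds stand at 16% of their change in bond order at the transition state, and this is an early transition state. The calculation also gives a synchronicity of 0.84 at the transition state.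

Which partner gives electrons on the way up? Partner B has given up 0.03 e of charge at the transition state, and partner A has taken up 0.03 e of charge at the transition state.

Only now do you turn to the energies. Unless something else is named, barriers are counted from the complex of the two partners and given in free energy (harmonic, 1 atm), in the gas phase, at B3LYP-D3(BJ)/def2-TZVP//B3LYP-D3(BJ)/def2-SVP. How high is the climb? The calculation gives a barrier of 3.6 kcal/mol above the complex of the two partners, in free energy (harmonic, 1 atm) at B3LYP-D3(BJ)/def2-TZVP//B3LYP-D3(BJ)/def2-SVP in the gas phase. And where does the step end? The computed path closes with a reaction energy of -70.6 kcal/mol between the minima at the two ends of the path, in free energy (harmonic, 1 atm) at B3LYP-D3(BJ)/def2-TZVP//B3LYP-D3(BJ)/def2-SVP in the gas phase.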